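The question is how high the barrier of the step `C1COC([C:3]#[CH:1])O1.C1CO[BH:9]O1>>C1COC(/[CH:3]=[CH:1]/[B:9]2OCCO2)O1` stands, and what that word means in numbers.

C1-B9 and C3-H9 have to be made, and B9-H9 has to be broken. As drawn, from left to right, this step is a hydroboration of an alkyne by a free monomeric borane, boron and hydrogen adding to one side over four centres. On the left, B9 carries H9 and two oxygen atoms, and C1 is the terminal carbon of the triple bond, with one hydrogen of its own. C3 is the inner carbon of that triple bond, and it is joined to the ring carbon that stands between two oxygen atoms. On the right, C1 carries boron, C3 carries the former H9, and C1-C3 is drawn as a double bond. Each partner contains a five-membered ring with two oxygen atoms, and both rings appear unchanged on the right.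

Two questions come out of this drawing. How much energy does the saddle point between these structures cost? And does that figure change as the kind of energy moves from the bare electronic energy through to free energy?

Answering them takes a fixed reference. The setting, unless another is named: electronic energy, ωB97M-V/def2-TZVP//B3LYP-D3(BJ)/def2-SVP, the gas phase, with a barrier measured from the complex of the two partners. The calculation gives a 37.3 kcal/mol barrier above the complex of the two partners, in electronic energy at ωB97M-V/def2-TZVP//B3LYP-D3(BJ)/def2-SVP in the gas phase. The first correction is the zero-point energy of the vibrations, and with it the step has a 36.5 kcal/mol barrier above the complex of the two partners, in electronic energy with zero-point energy at ωB97M-V/def2-TZVP//B3LYP-D3(BJ)/def2-SVP in the gas phase. Enthalpy comes next, with a 35.5 kcal/mol barrier above the complex of the two partners, in enthalpy at ωB97M-V/def2-TZVP//B3LYP-D3(BJ)/def2-SVP in the gas phase. Free energy is the next kind, and its harmonic form brings a 38.0 kcal/mol barrier above the complex of the two partners, in free energy (harmonic, 1 atm) at ωB97M-V/def2-TZVP//B3LYP-D3(BJ)/def2-SVP in the gas phase. The treatment of the low modes comes next, and it yields a 37.6 kcal/mol barrier above the complex of the two partners, in free energy (low modes after Grimme, 1 atm) at ωB97M-V/def2-TZVP//B3LYP-D3(BJ)/def2-SVP in the gas phase.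

One choice remains, the standard state. A standard state is the reference concentration of each dissolved species to which a free energy is referred. With that reference, the harmonic free energy carries a 38.0 kcal/mol barrier above the complex of the two partners, in free energy (harmonic, 1 M) at ωB97M-V/def2-TZVP//B3LYP-D3(BJ)/def2-SVP in the gas phase. The low-mode free energy carries a 37.6 kcal/mol barrier above the complex of the two partners, in free energy (low modes after Grimme, 1 M) at ωB97M-V/def2-TZVP//B3LYP-D3(BJ)/def2-SVP in the gas phase.

The path also has a reaction energy of -49.6 kcal/mol between the minima at the two ends of the path, in electronic energy at B3LYP-D3(BJ)/def2-SVP in the gas phase. The step ends with a reaction energy of -48.0 kcal/mol between the minima at the two ends of the path, in electronic energy at ωB97M-V/def2-TZVP//B3LYP-D3(BJ)/def2-SVP in the gas phase.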